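The bonds to be made and broken can be read from the labelled reaction `C[C:5]#[N+:3][C-:2](c1cccc([N+](=O)[O-])c1)[CH:4]=[CH2:1]>>C[C:5]1=[N:3][C:2](c2cccc([N+](=O)[O-])c2)=[CH:4][CH2:1]1`. The step drawn here, read from left to right, is a 1,5-electrocyclisation of a C-vinyl nitrile ylide. One bond has to be made, C5-C1, and no bonded pair of atoms on the reactant side is parted on the product side. The reactant is an open-chain molecule. C5 carries a methyl group and is triple-bonded to N3, which bears a formal positive charge. N3 is joined by a single bond to C2, which bears a formal negative charge. C2 has two further substituents: a phenyl ring with a nitro group meta to C2, and a vinyl group made up of C4, with one hydrogen, and the terminal carbon C1, with two. The product is a neutral five-membered ring holding one nitrogen atom. C5-C1 is the new bond, and it joins the methyl-bearing carbon to the terminal carbon of the vinyl group, closing the ring. C5-N3, triple in the reactant, is a double bond in the product. C4-C1 drops to a single bond. C2-C4 rises to a double bond. The formal charges on N3 and C2 are absent from the product. C5 and C2 are the two substituted ring carbons, and they flank N3. C1 is the one saturated ring carbon.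

Reaction energies are differences between the reactant and the product, each at its lowest located minimum; both levels are run on one set of geometries, from B3LYP-D3(BJ)/def2-SVP; the energies are electronic, in the gas phase. This step's reaction energy is -48.3 kcal/mol at M06-2X/def2-TZVP and -52.6 kcal/mol at ωB97M-V/def2-TZVP: the reaction energy shifts by -4.3 kcal/mol. For this class (99 counted steps), the median shift is -3.9 kcal/mol, with eight of ten between -4.2 kcal/mol and -3.2 kcal/mol; this step, one of those counted, lies under that span. For a further step of this class, take 3.9 kcal/mol off its reaction energy at M06-2X/def2-TZVP to estimate the one at ωB97M-V/def2-TZVP, give or take 0.7 kcal/mol, that span's farthest reach from its median; it is the shift's spread that the margin measures: how near either level comes to the true value is another matter. Worked on this step, -48.3 kcal/mol less 3.9 kcal/mol makes -52.2 kcal/mol; the calculation at ωB97M-V/def2-TZVP has -52.6 kcal/mol; the difference, 0.4 kcal/mol, is inside the margin; since the margin is the span's longer side, a step beyond the end nearer the median can still lie inside it.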